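On seeing `C[C:7](=[O:3])[O:2][C:1](=[O:8])[C:5](N)=O`, the forecaster thought of a carbonyl carbon that would leave as carbon monoxide in one motion. The drawn structures show what has to happen. C1 is bonded to the anhydride oxygen O2 on one side and to the amide-bearing carbonyl carbon C5 on the other. C1-O2 breaks, C1-C5 breaks, and the new bond C5-O3 forms to the oxygen that is drawn as the acetyl carbonyl oxygen in the reactant. The products are `[C-:1]#[O+:8]` and `C[C:7](=[O:2])[O:3][C:5](N)=O`. The atoms C5, C1, O2, C7 and O3 make up a five-membered ring at the transition state, and O8 stays outside it.

The forecaster reasoned that O3 would be a poor nucleophile. It reasoned that the amino group on C5 should feed its lone pair into the adjacent carbonyl group, and that C5 would therefore be a weaker electrophile. Both points were expected to push the barrier up. Against this the forecaster argued that the departing carbon monoxide would be a good sink in energy and that the anhydride linkage should keep the rearranging fragment flexible. From this balance it guessed its barrier. For the geometry, the forecaster pictured breaking and forming as going hand in hand, with C1-C5 expected to be stretched beyond a single bond and C5-O3 expected to be partly made at a similar separation. The forecaster judged the two bonds to be about equally developed and the carbon monoxide to be still attached, so the saddle point should lie in the middle of the path.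

Turning to the optimised geometries, the bond that closes comes up for inspection at once. The saddle point shows a C5-O3 distance of 1.65 Å at the transition state, and the same pair of atoms ends at a C5-O3 distance of 1.40 Å at the product end of the path. The blind forecast of 1.92 Å for C5-O3 at the transition state is 0.27 Å longer than the calculated value. The carbon-carbon bond starts from a C1-C5 distance of 1.55 Å at the reactant end of the path, and the calculation locates a C1-C5 distance of 1.76 Å at the transition state. For this separation, the forecast of 1.98 Å for C1-C5 is 0.22 Å longer than the calculated value. The third bond of the set goes from a C1-O2 distance of 1.35 Å at the reactant end of the path to a C1-O2 distance of 1.90 Å at the transition state.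

How far each bond has come is a matter of bond orders, and a convention is needed: bond orders are Wiberg bond orders in the IAO basis and charges are IAO charges, at B3LYP-D3(BJ)/def2-SVP. By this count C5-O3 has made 61% of its change in bond order at the transition state, while C1-C5 has made 31% of its change in bond order. The forming of C5-O3 is thus further along than the breaking of C1-C5, whereas the forecaster had expected the two to be about equally developed. In addition, C1-O2 has made 65% of its change in bond order. As a measure for the whole set, the three forming and breaking bonds have made 53% of their change in bond order on average. On the position of the saddle point along the path, the blind forecast that the transition state would be central holds: the saddle point is central.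

What remains is the height of the climb. Here energies are given in electronic energy at ωB97M-V/def2-TZVP//B3LYP-D3(BJ)/def2-SVP in the gas phase, unless something else is named, and a barrier is counted from the minimum at the reactant end of the path. The two ends of the path are separated by a reaction energy of 3.2 kcal/mol in electronic energy between the minima at the two ends of the path at ωB97M-V/def2-TZVP//B3LYP-D3(BJ)/def2-SVP in the gas phase. The extrusion is found to have a barrier of 48.7 kcal/mol in electronic energy above the minimum at the reactant end of the path at ωB97M-V/def2-TZVP//B3LYP-D3(BJ)/def2-SVP in the gas phase. Set against that figure, the blind forecast of 37.0 kcal/mol for the barrier in electronic energy above the minimum at the reactant end of the path at ωB97M-V/def2-TZVP//B3LYP-D3(BJ)/def2-SVP in the gas phase lies 11.7 kcal/mol under the calculated value.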